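Which bonds have to be made and broken when `CC(=O)O[C:4]1=[CH:9][C@H:11]2[CH2:5][CH2:8][C@@H:1]1[C:7](C#N)=[C:6]2C#N>>CC(=O)O[c:4]1[cH:9][cH:11][c:6](C#N)[c:7](C#N)[cH:1]1.[CH2:5]=[CH2:8]` is read from left to right?

The step drawn here, read from left to right, is a retro-Diels-Alder loss of an alkene from a bicyclooctadiene to an arene.

Two bonds break, C11-C5 and C1-C8, and no two atoms that stand unconnected in the reactant end up bonded to each other. C8-C5, a single bond between two methylene carbons in `CC(=O)O[C:4]1=[CH:9][C@H:11]2[CH2:5][CH2:8][C@@H:1]1[C:7](C#N)=[C:6]2C#N`, rises to a double bond in the ethene `[CH2:5]=[CH2:8]`. The reactant has two bridgehead carbons, C1 and C11, each bearing one hydrogen and linked by three two-carbon bridges: C8 and C5, C4 and C9, C7 and C6. C4 carries the acetoxy group through its oxygen, C9 carries a hydrogen, and C9-C4 is drawn double. C7 and C6 each carry a cyano group, and C7-C6 is drawn double. The six-membered ring of `CC(=O)O[c:4]1[cH:9][cH:11][c:6](C#N)[c:7](C#N)[cH:1]1` runs through C1, C4, C9, C11, C6 and C7. Within that ring, C11-C9, C11-C6, C4-C1 and C1-C7 gain double-bond character, while C9-C4 and C7-C6 lose part of theirs as ring bonds of the arene.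

As its zero a barrier has the reactant at its lowest located minimum; nothing was optimised in a solvent model: the gas-phase geometries are kept, and the energy in such a model is computed on them as they are; every barrier here is an electronic energy at B3LYP-D3(BJ)/def2-SVP. From the gas phase to a conductor-like polarizable continuum model of toluene this step's barrier goes from 30.9 kcal/mol to 30.3 kcal/mol, a shift of -0.6 kcal/mol with the change of medium. With 158 steps of this class counted, the shifts centre on a median of -0.4 kcal/mol, with eight of ten inside -0.6 kcal/mol to -0.1 kcal/mol; this step, itself counted, lies at the lower edge of that span. Where a further step of this class comes in, the class's rule gives that step's barrier in the conductor-like model of toluene as the one in the gas phase less 0.4 kcal/mol, plus or minus 0.3 kcal/mol (so far does the span reach from its median); what the margin covers is the shift's spread among the counted steps, not a model's error; with 0.3 kcal/mol of margin on 0.4 kcal/mol, eight cases of ten share the sign of the shift, while its size runs from -0.6 kcal/mol to -0.1 kcal/mol. Carried out on this step, the rule gives 30.9 kcal/mol less 0.4 kcal/mol, that is 30.5 kcal/mol; in the conductor-like model of toluene the calculation finds 30.3 kcal/mol, and that leaves 0.2 kcal/mol, inside the margin; the barrier in the gas phase, left as it is, lies 0.6 kcal/mol from the value computed in the conductor-like model of toluene.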